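Which groups sit at the reacting atoms in `CC(C)(C)[C:3]1=[CH:7][C@H:5]2[C:6](C)=[CH:9][C@@H:4]1[C:10](=O)[O:8]2>>CC(C)(C)[c:3]1[cH:4][cH:9][c:6](C)[cH:5][cH:7]1.O=[C:10]=[O:8]`? The reactant is a bicyclic lactone. Its six-membered carbon ring runs C3, C7, C5, C6, C9, C4 and holds two double bonds, C3-C7 and C9-C6. A tert-butyl group stands on C3 and a methyl group on C6. Both substituted carbons are neighbours of a bridgehead: C3 is bonded to C4, and C6 is bonded to C5. C4, C5, C7 and C9 each carry one hydrogen.

What links the two bridgeheads? A lactone bridge of two atoms does. The carbonyl carbon C10 is bonded to C4, and O8 is bonded to C10 and to C5. C4 and C5 stand three ring bonds apart along either side of the carbon ring, so the bridge spans that ring. The carbon bearing the tert-butyl group thus adjoins the carbonyl end of the bridge, and the carbon bearing the methyl group adjoins its oxygen end.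

Which bonds have to change? The product side shows a benzene ring with the tert-butyl and methyl groups on C3 and C6, three ring bonds apart, and carbon dioxide built from C10, O8 and the carbonyl oxygen. Two bonds break, C4-C10 and C5-O8, and the whole bridge leaves as one molecule. O8-C10 rises to a double bond. The carbon ring keeps all six of its atoms, and each of the four ring hydrogens stays on its carbon. C4-C3, C4-C9, C6-C5 and C5-C7 gain double-bond character.

How high is the barrier of this step?

Each number in a solvent rests on single points at the gas-phase geometries, in electronic energy at B3LYP-D3(BJ)/def2-SVP, and is set against the gas phase; the barrier is counted from the minimum at the reactant end of the path; up to 0.5 kcal/mol counts as about the same. The calculation finds a barrier of 14.7 kcal/mol in the gas phase.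

For acetonitrile, the conductor-like model lowers the barrier by 1.3 kcal/mol; SMD lowers it by 1.0 kcal/mol. For toluene, the conductor-like model lowers the barrier by 0.7 kcal/mol; SMD lowers it by 0.5 kcal/mol: the second counts as about the same as in the gas phase. Of the two solvents in the conductor-like model, acetonitrile gives the lower barrier, by 0.6 kcal/mol.

The charges are IAO charges. The labelled atoms are, as drawn, the six ring carbons C3, C4, C5, C6, C7 and C9 plus C10 and O8 of the bridge, and at them C4-C10 and C5-O8 break, O8-C10 rises to a double bond, and the ring bonds C4-C3, C4-C9, C6-C5, C5-C7, C3-C7 and C9-C6 change their order. The labelled atoms bear about as much charge, whatever its sign, at the transition state as at the reactant end of the path. Take 100 steps computed alike whose labelled atoms bear about as much charge, signs aside, at the transition state: acetonitrile in the conductor-like model lowers the barrier in 46 of them, leaves it about the same in 36 and raises it in 18; this step is among the 46 with the lower barrier; in SMD acetonitrile lowers this step's barrier.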